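Draw the two partners side by side and see what sits at each reacting atom. In `Fc1ccccc1[C:4]#[N+:1][S-:2]` the chain runs C4, N1, S2: C4 carries the fluorophenyl ring and is triple-bonded to N1, N1 carries the formal plus charge, and S2 at the open end carries the formal minus charge and has nothing else on it. In `COC(=O)[CH:6]=[CH2:9]` the double bond is C6-C9: C6 carries one hydrogen and the methyl ester group, and C9 is a plain methylene end.

The chain has two ends and the alkene has two ends, so there are two ways of joining them: C4 can take either alkene carbon, and S2 takes the one left over. Either way the drawn product is a five-membered ring with sulfur and nitrogen side by side. In the substituted carbon at carbon path, C4-C6 forms and S2-C9 forms, as in `Fc1ccccc1[C:4]#[N+:1][S-:2].COC(=O)[CH:6]=[CH2:9]>>COC(=O)[C@H:6]1[C:4](c2ccccc2F)=[N:1][S:2][CH2:9]1`. That gives `COC(=O)[C@@H:6]1[CH2:9][S:2][N:1]=[C:4]1c1ccccc1F`, with the ester group on the ring carbon next to the one that holds the aryl ring. The substituted carbon at sulfur path forms C4-C9 and S2-C6, as in `Fc1ccccc1[C:4]#[N+:1][S-:2].COC(=O)[CH:6]=[CH2:9]>>COC(=O)[C@@H:6]1[S:2][N:1]=[C:4](c2ccccc2F)[CH2:9]1`. That gives `COC(=O)[C@H:6]1[CH2:9][C:4](c2ccccc2F)=[N:1][S:2]1`, with the ester group on the ring carbon bonded to sulfur and a methylene between it and the aryl-bearing carbon. On both paths C6-C9 drops to a single bond and C4-N1 drops to a double bond.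

Which pairing should a chemist bet on from the drawing alone? The forecaster reasoned that a high-lying filled orbital centred on sulfur would push electrons into the alkene. It thought that the ester group would polarise the double bond and put the largest coefficient of the empty orbital on C9. The forecaster argued that S2 should pair with C9 and C4 with C6. The forecaster judged that sulfur meeting C6 would be mismatched. It reasoned that keeping the aryl and ester groups apart would give that pairing some relief, but it judged that this relief would be small beside the electronic advantage. The forecaster expected that the substituted carbon at carbon path would have the lower barrier, by a moderate gap.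

Energies are given in electronic energy at ωB97M-V/def2-TZVP//B3LYP-D3(BJ)/def2-SVP in the gas phase, unless something else is named, and a barrier is counted from the separated molecules. The blind forecast that the substituted carbon at carbon path would have the lower barrier holds: the barrier in electronic energy above the separated molecules at ωB97M-V/def2-TZVP//B3LYP-D3(BJ)/def2-SVP in the gas phase on the substituted carbon at carbon path, 3.2 kcal/mol, is lower than that on the substituted carbon at sulfur path, 5.4 kcal/mol. As for the width of the gap, the blind forecast of 2.0 kcal/mol for the gap by which the substituted carbon at carbon path would lie below the other, both barriers taken in electronic energy above the separated molecules at ωB97M-V/def2-TZVP//B3LYP-D3(BJ)/def2-SVP in the gas phase, came out 0.2 kcal/mol too small, which counts as a hit.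

Now follow each path up to its saddle point. Each path runs through a transition state with the ester carbonyl group s-cis to the C6-C9 double bond, and a chemist wants to know how far the two new bonds have closed at the top. The optimised structure on the way to `COC(=O)[C@@H:6]1[CH2:9][S:2][N:1]=[C:4]1c1ccccc1F` has 2.31 Å for C4-C6 and 2.54 Å for S2-C9 at the transition state of the substituted carbon at carbon path. The bond orders are of Wiberg's kind, in the IAO basis, at B3LYP-D3(BJ)/def2-SVP. C4-C6 has covered 25% of the way to its product bond order at the transition state of the substituted carbon at carbon path, and S2-C9 has covered 35% of the way to its product bond order.

Turn then to the other regiochemistry. The optimised structure on the way to `COC(=O)[C@H:6]1[CH2:9][C:4](c2ccccc2F)=[N:1][S:2]1` has 2.24 Å for C4-C9 and 2.78 Å for S2-C6 at the transition state of the substituted carbon at sulfur path. C4-C9 has covered 29% of the way to its product bond order, and S2-C6 has covered 22% of the way to its product bond order. As for position along the reaction, the transition state is early in both paths.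

Setting the two saddle points side by side in energy, the barrier in electronic energy above the separated molecules at ωB97M-V/def2-TZVP//B3LYP-D3(BJ)/def2-SVP in the gas phase of the substituted carbon at sulfur path lies 2.2 kcal/mol above that of the substituted carbon at carbon path. The substituted carbon at carbon path is favoured over the substituted carbon at sulfur path, of the paths computed. For the same two saddle points, the barrier in electronic energy above the separated molecules at B3LYP-D3(BJ)/def2-SVP in the gas phase on the substituted carbon at carbon path, -0.9 kcal/mol, is lower than that on the substituted carbon at sulfur path, 1.1 kcal/mol. Beyond the saddle points stand the two ring products, and the reaction energy in electronic energy between the separate, relaxed molecules of the two sides at ωB97M-V/def2-TZVP//B3LYP-D3(BJ)/def2-SVP in the gas phase on the substituted carbon at sulfur path, -52.1 kcal/mol, is lower than that on the substituted carbon at carbon path, -50.8 kcal/mol.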